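I start with the drawing: `COC[C:6]#[N+:4][N-:5]C.COC(=O)[C:1]#[N:8]>>COC[c:6]1[n:4][n:5](C)[c:1](C(=O)OC)[n:8]1`. C6 carries a methoxymethyl group. N4 bears the formal plus charge, N5 bears the formal minus charge, and N5 also holds a methyl group. On the other partner, C1 carries the ester group and N8 is the terminal nitrogen of the cyano group. I read two new bonds off the product: C6-N8 forms and N5-C1 forms. These two bonds join the partners at both ends, so a ring closes.

The step drawn here, read from left to right, is a 1,3-dipolar cycloaddition of a nitrile imine to a cyano group.

I fix my attention on the saddle point of this step. How high is its barrier? Which number do I call the barrier? How far does that number move with the kind of energy, and how far with the starting point?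

I need a convention now: energies are given in electronic energy at ωB97M-V/def2-TZVP//B3LYP-D3(BJ)/def2-SVP in the gas phase and a barrier is counted from the separated molecules, unless something else is named. I begin with the bare electronic energy. The step has a 2.7 kcal/mol barrier at ωB97M-V/def2-TZVP//B3LYP-D3(BJ)/def2-SVP in the gas phase, in electronic energy, above the separated molecules.

Next I take the kinds of energy in turn. With zero-point energy I reach a 3.5 kcal/mol barrier at ωB97M-V/def2-TZVP//B3LYP-D3(BJ)/def2-SVP in the gas phase, in electronic energy with zero-point energy, above the separated molecules. Enthalpy brings a 3.2 kcal/mol barrier at ωB97M-V/def2-TZVP//B3LYP-D3(BJ)/def2-SVP in the gas phase, in enthalpy, above the separated molecules.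

The free energy of activation is the difference in free energy between the saddle point and the starting state, the quantity that enters a rate expression. The harmonic treatment gives a 15.3 kcal/mol barrier at ωB97M-V/def2-TZVP//B3LYP-D3(BJ)/def2-SVP in the gas phase, in free energy (harmonic, 1 atm), above the separated molecules. With the low modes treated after Grimme, I have a 16.7 kcal/mol barrier at ωB97M-V/def2-TZVP//B3LYP-D3(BJ)/def2-SVP in the gas phase, in free energy (low modes after Grimme, 1 atm), above the separated molecules. Now I change the standard state. The harmonic count becomes a 13.4 kcal/mol barrier at ωB97M-V/def2-TZVP//B3LYP-D3(BJ)/def2-SVP in the gas phase, in free energy (harmonic, 1 M), above the separated molecules. The Grimme count becomes a 14.8 kcal/mol barrier at ωB97M-V/def2-TZVP//B3LYP-D3(BJ)/def2-SVP in the gas phase, in free energy (low modes after Grimme, 1 M), above the separated molecules.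

Now the zero. Two partners give me two places to count from: the separated molecules and the complex they form. Counted from the complex of the two partners the barrier in electronic energy at B3LYP-D3(BJ)/def2-SVP in the gas phase is 9.5 kcal/mol higher than counted from the separated molecules. One caution: in a basis of this size each partner borrows the other's basis functions once the two are close, which lowers the complex and the transition state by a few kcal/mol against the separated molecules (basis-set superposition). I take the complex as my zero from here on.

Counted from there, the climb is a 9.6 kcal/mol barrier at ωB97M-V/def2-TZVP//B3LYP-D3(BJ)/def2-SVP in the gas phase, in electronic energy, above the complex of the two partners. For the free energy I hold a 10.5 kcal/mol barrier at ωB97M-V/def2-TZVP//B3LYP-D3(BJ)/def2-SVP in the gas phase, in free energy (low modes after Grimme, 1 atm), above the complex of the two partners.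

Where does the step lead?

The path shows a reaction energy of -82.2 kcal/mol at B3LYP-D3(BJ)/def2-SVP in the gas phase, in electronic energy, between the minima at the two ends of the path.

The step has a reaction energy of -86.2 kcal/mol at ωB97M-V/def2-TZVP//B3LYP-D3(BJ)/def2-SVP in the gas phase, in electronic energy, between the minima at the two ends of the path.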